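In `C[C:5](=[CH2:3])[C@H:4](O)[NH:9]C>>C[C@:5]1([NH:9]C)[CH2:3][C@@H:4]1O`, the bonds to be made are C4-C3 and N9-C5, and the bond to be broken is C4-N9. Sorted by what happens to the bonds, this step stands with steps that start from one molecule, from two public data sets, recomputed alike, in which likewise a carbon-carbon bond forms, a carbon-nitrogen bond forms, a carbon-nitrogen bond breaks and a carbon-carbon double bond becomes a single bond. The class takes in which changing bonds share an atom and leaves out all else in a structure; in size the members go up to 10 non-hydrogen atoms.

What is the starting molecule? It is an open chain with no ring. C4 carries a hydrogen, a hydroxyl group and the nitrogen N9, and a single bond joins it to C5. N9 carries one hydrogen and a methyl group. C5 carries a methyl group, and a double bond joins it to C3, a terminal methylene carbon.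

What happens at the nitrogen? N9 passes from C4 to the neighbouring C5: C4-N9 breaks and N9-C5 forms.

What happens among the carbons? C4 gains a bond to the methylene carbon as C4-C3 forms, and C5-C3 drops to a single bond.

What is new in the product? `C[NH:9][C@@:5]1(C)[CH2:3][C@@H:4]1O` holds a three-membered carbon ring of C3, C4 and C5. In it C5 bears the methyl group and the methylamino group, and C4 bears a hydrogen and the hydroxyl group. C5 is a new stereocentre.

What shape do the reacting atoms take between the two? At the saddle point they form a ring of four atoms.

Both barriers are electronic energies in the gas phase, counted from the minimum at the reactant end of the path, on geometries from B3LYP-D3(BJ)/def2-SVP. -1.6 kcal/mol: by so much this step's barrier moves from M06-2X/def2-TZVP, 86.8 kcal/mol, to ωB97M-V/def2-TZVP, 85.2 kcal/mol. Eight of ten of the 182 steps of its class computed alike show a move between -2.2 kcal/mol and -0.2 kcal/mol, with a median of -1.1 kcal/mol: this step lies inside that span. The rule to carry over to a next step of this class computed alike: barrier at M06-2X/def2-TZVP plus the class's median gives the barrier at ωB97M-V/def2-TZVP, within 1.1 kcal/mol for eight of ten or more of the steps counted. Two distances for this step: 1.6 kcal/mol between its barriers at M06-2X/def2-TZVP and at ωB97M-V/def2-TZVP as they stand, 0.5 kcal/mol once the median is added (85.7 kcal/mol): the latter is within the allowance. This step belongs to the 182 steps counted.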